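The question: how high is the barrier of the step `C[C:5]#[N+:8][CH-:9]/[C:10](C)=[C:7](/c1cc(F)cc(F)c1)[CH3:6]>>C/[CH:5]=[N:8]/[CH:9]=[C:10](/C)[C:7](c1cc(F)cc(F)c1)=[CH2:6]`, and how far does that number differ from level to level?

H6-C5 has to form and H6-C6 has to break. H6 travels from the methyl carbon C6 to C5, and counting along the chain C6, C7, C10, C9, N8, C5 gives six atoms. In the drawn product, C6-C7 rises to a double bond, C7-C10 drops to a single bond, C10-C9 rises to a double bond and C5-N8 drops from a triple to a double bond. In the reactant N8 carries the positive charge and C9 the negative one, and the product as drawn carries neither charge. The difluorophenyl group on C7 and the methyl group on C10 stay where they are in the drawing.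

The step drawn here, read from left to right, is a [1,6] shift of hydrogen from a methyl group, cis to the dipole on the far carbon of the vinyl group, to the nitrile carbon of a C-vinyl nitrile ylide, giving a 2-azatriene.

The saddle point and the minima on both sides were optimised at B3LYP-D3(BJ)/def2-SVP, and the other two levels are single points on those structures. How high does the saddle point stand above the reactant? What energy separates the two ends of the step? How far does the barrier shift at each of the other levels?

Unless the sentence names something else, read every energy as electronic energy at B3LYP-D3(BJ)/def2-SVP in the gas phase and every barrier as measured from the reactant at its lowest located minimum. For H6 in transit between C6 and C5, the calculation gives an 11.4 kcal/mol barrier above the reactant at its lowest located minimum, in electronic energy at B3LYP-D3(BJ)/def2-SVP in the gas phase. Between the two ends of the step lies a reaction energy that comes to -21.5 kcal/mol between the reactant and the product, each at its lowest located minimum, in electronic energy at B3LYP-D3(BJ)/def2-SVP in the gas phase.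

Next comes PBE0-D3(BJ)/def2-TZVP. Single-point energies on the optimised structures yield a 10.9 kcal/mol barrier above the reactant at its lowest located minimum, in electronic energy at PBE0-D3(BJ)/def2-TZVP//B3LYP-D3(BJ)/def2-SVP in the gas phase. For the two ends of the step they yield a reaction energy that comes to -22.1 kcal/mol between the reactant and the product, each at its lowest located minimum, in electronic energy at PBE0-D3(BJ)/def2-TZVP//B3LYP-D3(BJ)/def2-SVP in the gas phase. In electronic energy in the gas phase, the change from B3LYP-D3(BJ)/def2-SVP to PBE0-D3(BJ)/def2-TZVP//B3LYP-D3(BJ)/def2-SVP moves the barrier, counted from the reactant at its lowest located minimum, by 0.5 kcal/mol: the two values count as about the same.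

The remaining level is ωB97M-V/def2-TZVP. Its single points on those structures yield a 13.9 kcal/mol barrier above the reactant at its lowest located minimum, in electronic energy at ωB97M-V/def2-TZVP//B3LYP-D3(BJ)/def2-SVP in the gas phase. The two ends of the step stand apart by a reaction energy that comes to -27.0 kcal/mol between the reactant and the product, each at its lowest located minimum, in electronic energy at ωB97M-V/def2-TZVP//B3LYP-D3(BJ)/def2-SVP in the gas phase. In electronic energy in the gas phase, the change from B3LYP-D3(BJ)/def2-SVP to ωB97M-V/def2-TZVP//B3LYP-D3(BJ)/def2-SVP raises the barrier, counted from the reactant at its lowest located minimum, by 2.5 kcal/mol.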